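Let us begin with what the forecaster had on the board and what it lacked. It had the two structures, the bonds that change, the level, the medium and the questions to answer. It had no number of any kind from the calculation. Its reasoning would have to start from the drawing alone. We stand where it stood. Here is the step as drawn: `CCC[C:2](COC)=[O+:6][BH3-:8]>>CCC[C@H:2](COC)[O:6][BH2:8]`.

As drawn, from left to right, this step is a hydride shift from boron to carbon in the Lewis adduct of a borane and a carbonyl compound.

Let us read the drawing slowly. On the left, O6 carries a formal plus charge and is double-bonded to C2, while B8 carries a formal minus charge and holds three hydrogens, one of them H8. C2 bears a propyl group and a methoxymethyl group. On the right, the former H8 is bound to C2, C2 is a stereocentre, and B8 keeps two hydrogens. So H8-C2 forms, B8-H8 breaks, and C2-O6 drops to a single bond. O6 stays bound to B8 on both sides of the arrow, and the formal charges are gone from the right-hand side.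

Now we follow the forecaster, with nothing computed on the board yet. The forecaster reasoned that a dative bond and a polarized double bond would give way to two strong bonds. It concluded that the step should run strongly downhill. The forecaster thought that the propyl group would raise the barrier a little by making the carbonyl carbon less electrophilic. It expected the methoxymethyl group to pull electron density from that carbon and to help the arriving hydrogen. The ether oxygen might lend boron some loose help as the hydrogen left. The forecaster expected a low barrier from all this. It reasoned that a strongly exothermic step should have its transition state on the reactant side. That would mean a boron-hydrogen bond only moderately stretched and a new carbon-hydrogen bond still long. It expected the moving hydrogen to stand closer to boron than to carbon at the saddle.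

Now we turn to the calculation, and we need a common footing for the energies. Barriers are counted from the minimum at the reactant end of the path; unless something else is named they are given in electronic energy, in the gas phase, at ωB97M-V/def2-TZVP//B3LYP-D3(BJ)/def2-SVP. Along the way from left to right, the path has a single stage. The calculation gives the step a -32.9 kcal/mol reaction energy in electronic energy between the minima at the two ends of the path at ωB97M-V/def2-TZVP//B3LYP-D3(BJ)/def2-SVP in the gas phase.

How high is the saddle above the reactant? Keeping the structures of the saddle point and of the minima on both sides as B3LYP-D3(BJ)/def2-SVP gave them, the barrier in electronic energy above the minimum at the reactant end of the path in the gas phase is 15.8 kcal/mol at B3LYP-D3(BJ)/def2-SVP, 16.2 kcal/mol at B3LYP/6-31G(d), 14.5 kcal/mol at B3LYP-D3(BJ)/def2-TZVP, 15.1 kcal/mol at PBE0-D3(BJ)/def2-SVP and 13.6 kcal/mol at ωB97M-V/def2-TZVP. The blind forecast of 11.0 kcal/mol for the barrier in electronic energy above the minimum at the reactant end of the path at ωB97M-V/def2-TZVP//B3LYP-D3(BJ)/def2-SVP in the gas phase came out 2.6 kcal/mol too low.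

Next we go to the geometry of that saddle, starting with the bond that breaks. The computed structures have B8-H8 measuring 1.23 Å at the reactant end of the path and B8-H8 measuring 1.24 Å at the transition state. The forecast of 1.36 Å for B8-H8 came out 0.12 Å too long.

At the carbon end the optimised structure has H8-C2 measuring 2.12 Å. The forecast of 1.50 Å for H8-C2 came out 0.62 Å too short. The yardstick for that distance is H8-C2 measuring 1.11 Å at the product end of the path.

Distances alone leave us wanting a measure of bonding, so we add one to the board. By bond order is meant the Wiberg bond order in the IAO basis, by charge the IAO charge, at B3LYP-D3(BJ)/def2-SVP. Around the moving hydrogen the calculation has a bond order of 0.05 for H8-C2 at the transition state and a bond order of 0.90 for B8-H8. Around O6 the computed values come to a bond order of 1.47 for C2-O6 and a bond order of 0.53 for B8-O6.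

How far has each of the two bonds at H8 come along its way? H8-C2 stands at 3% of its change in bond order, and B8-H8 stands at 7% of its change in bond order. Now the saddle as a whole. The two forming and breaking bonds have made 5% of their change in bond order on average. At the transition state, B8-H8 and H8-C2 are about equally far along. The blind forecast that the transition state would be early holds: the transition state is early.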